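Student: Where does the transition state lie when the azide on this ring closes onto the ring nitrogen, and how high is the climb to it?

Tutor: Good question, and we can take it slowly, beginning with the drawing and leaving the numbers for later. Here is the whole step: `FC(F)(F)Oc1co[c:4]([N:3]=[N+:8]=[N-:5])[n:2]1>>FC(F)(F)Oc1co[c:4]2[n:3][n:8][n:5][n:2]12`. The reactant has one five-membered ring, containing one oxygen and one nitrogen. C4 stands between that ring oxygen and the ring nitrogen N2. C4 also carries the azide chain, whose atoms run N3, N8, N5. N8 bears a formal positive charge and N5 a formal negative charge. N2 has two ring neighbours: C4 and the carbon that carries the trifluoromethoxy group, which is attached through its oxygen. The remaining ring carbon carries a hydrogen and links that carbon to the ring oxygen. So the azide group and the trifluoromethoxy group both stand on carbons bonded to N2.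

Now compare the two sides. No atom is gained or lost, and the product as drawn has no formal charges. The drawing shows one new bond: N2-N5 forms. The product has two five-membered rings that share a bond. The new ring contains C4, N3, N8, N5 and N2, and the shared bond is C4-N2.

The step drawn here, read from left to right, is an azide-tetrazole ring closure.

We need two conventions to follow the path. For the bonds, charges are IAO charges and bond orders are Wiberg bond orders in the IAO basis. For the energies, the level is B3LYP-D3(BJ)/def2-SVP in the gas phase and the energies are given in electronic energy, unless something else is named; a barrier is counted from the minimum at the reactant end of the path.

Look at the pair N2 and N5 along the path. At 27% of the stretch of the path in which the bonds change the electronic energy at B3LYP-D3(BJ)/def2-SVP in the gas phase is 28.3 kcal/mol above the minimum at the reactant end of the path, with N2-N5 at 2.13 Å (bond order 0.25). Along the path the bonds change in one stage.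

Where does the transition state lie? The transition state comes at 59% of the stretch of the path in which the bonds change.

How far has the bond change come there? Judged by how far the bond change has come at the transition state, 50% (under 40% early, over 60% late), the transition state is central; the per cent of the stretch says where it lies on the way, which is another measure.

And where does N2-N5 stand on its own? N2-N5 reaches half of its change at 59% of the stretch of the path in which the bonds change.

How high is that transition state? The climb to it is a barrier of 32.8 kcal/mol in electronic energy above the minimum at the reactant end of the path at B3LYP-D3(BJ)/def2-SVP in the gas phase. The same saddle point carries a barrier of 29.9 kcal/mol in electronic energy above the minimum at the reactant end of the path at ωB97M-V/def2-TZVP//B3LYP-D3(BJ)/def2-SVP in the gas phase.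

Now take N2-N5 once more, the bond that closes the new ring. At 97% of the stretch of the path in which the bonds change the electronic energy at B3LYP-D3(BJ)/def2-SVP in the gas phase is 25.1 kcal/mol above the minimum at the reactant end of the path, with N2-N5 at 1.43 Å (bond order 1.08).

At 97% of that stretch the path is not yet at its end: the energy there lies 3.4 kcal/mol above the minimum at the product end of the path. The step has a reaction energy in electronic energy between the minima at the two ends of the path at B3LYP-D3(BJ)/def2-SVP in the gas phase that comes to 21.7 kcal/mol.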